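`O=C(c1cccc[c:7]1[N+:3]#[C-:8])C(F)(F)F`

Two bonds are your business in this step, C7-C8, which has to be made, and C7-N3, which has to be broken, and here they stand in the reaction as drawn: `O=C(c1cccc[c:7]1[N+:3]#[C-:8])C(F)(F)F>>O=C(c1cccc[c:7]1[C:8]#[N:3])C(F)(F)F`. As drawn, from left to right, this step is a rearrangement of an isocyanide to a nitrile.

Let us read the left-hand side with care. What is the molecule? It is a benzene ring of six carbons with two groups on neighbouring ring carbons, and the other four ring carbons each carry a hydrogen. One of the two substituted carbons is C7. What does C7 bear? It bears N3, and N3 bears C8, with a triple bond between those two atoms. The formal charges sit there as well: plus on N3, minus on C8. C8 has no other neighbour, so it is the terminal atom of the chain C7, N3, C8. The ring carbon next to C7 carries the second group, a trifluoroacetyl group: a ketone carbonyl whose carbon stands between the ring and a trifluoromethyl group with its three fluorine atoms. That group carries no label, and none of its bonds is on your list of changes. Which atoms, then, take part in the change? Three: C7, N3 and C8. Now look at the right-hand side. C7-N3 is lost and C7-C8 is the new bond, so C7 bears carbon where it bore nitrogen. C8 carries the ring and keeps its triple bond to N3, N3 is now the terminal atom, and the formal charges are gone.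

The geometries come from B3LYP-D3(BJ)/def2-SVP; the barriers, electronic energies in the gas phase, count from the reactant at its lowest located minimum. This step's barrier reads 42.4 kcal/mol at B3LYP-D3(BJ)/def2-SVP and 40.0 kcal/mol at B3LYP-D3(BJ)/def2-TZVP, a move by -2.4 kcal/mol. Over 192 steps of the class, computed alike, that change has a median of -2.8 kcal/mol; its middle eight tenths run from -3.4 kcal/mol to -2.5 kcal/mol: this step lies over the upper end of that span. What to allow for on a next step of this class computed alike: 0.6 kcal/mol around the barrier at B3LYP-D3(BJ)/def2-SVP with the class's median added, as in eight of ten or more of these steps. Held against this step: the sum, 39.6 kcal/mol, lies 0.4 kcal/mol from the barrier at B3LYP-D3(BJ)/def2-TZVP, 40.0 kcal/mol: inside the allowance.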